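Student: When these two molecules meet, which one gives electrons, which bonds change, and how high is the barrier?

Tutor: Let us start with the frontier orbitals, keeping the whole reaction in view: `CC(=O)[C:6]#[N+:5][S-:7].C1C[C:9](=[O:4])CCO1>>CC(=O)[C:6]1=[N:5][S:7][O:4][C:9]12CCOCC2`. Here partner A is `CC(=O)[C:6]#[N+:5][S-:7]`, which bears N5, C6 and S7, and partner B is `[O:4]=[C:9]1CCOCC1`, which bears O4 and C9. On one side stand the HOMO of partner A at -6.6 eV at B3LYP-D3(BJ)/def2-SVP and the LUMO of partner A at -2.7 eV at B3LYP-D3(BJ)/def2-SVP. On the other side stand the HOMO of partner B at -6.8 eV at B3LYP-D3(BJ)/def2-SVP and the LUMO of partner B at -0.7 eV at B3LYP-D3(BJ)/def2-SVP. Which filled orbital lies closest to an empty one on the other molecule? The gap from the HOMO of partner A to the LUMO of partner B at B3LYP-D3(BJ)/def2-SVP, 5.8 eV, is larger than the gap from the HOMO of partner B to the LUMO of partner A at B3LYP-D3(BJ)/def2-SVP, 4.1 eV. Keep that comparison in mind while we read the structures.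

The step drawn here, read from left to right, is a 1,3-dipolar cycloaddition of a nitrile sulfide to a carbonyl group. This way round is computed here as a rival to the other one; whether partners of these two kinds take it in an experiment is not said here.

Now look at the drawing. In partner A, C6 is triple-bonded to N5 and carries the acetyl group. N5 bears a positive formal charge, and S7, bonded to N5, bears a negative one. In partner B, C9 and O4 make up the carbonyl group of a six-membered ring that also holds a ring oxygen. Two bonds form, C6-C9 and S7-O4. In the product, C6-N5 is drawn double and C9-O4 single, and C9 is the atom shared by both rings.

That leaves several open questions. How long are the new bonds at the saddle point, which of them has come further, and where on the path does that point lie?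

The optimised saddle point has lengths of 1.98 Å for C6-C9 and 2.48 Å for S7-O4 at the transition state. For comparison, the product has C6-C9 at 1.53 Å at the product end of the path and S7-O4 at 1.70 Å. To follow the electrons as well as the distances, we need one definition: by bond order is meant the Wiberg bond order in the IAO basis, by charge the IAO charge, at B3LYP-D3(BJ)/def2-SVP. The saddle point carries a C6-C9 bond order of 0.43 at the transition state and an S7-O4 bond order of 0.25. C6-C9 has made 44% of its change in bond order, and S7-O4 has made 29% of its change in bond order. C6-C9 is further along than S7-O4 at the transition state. The same structure also carries a C6-N5 bond order of 1.96 at the transition state and a C9-O4 bond order of 1.49.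

And the position on the path? The saddle point is early, and the two forming bonds have made 37% of their change in bond order on average at the transition state. The calculation also has a synchronicity of 0.79 at the transition state, and along the path the bonds change in one stage.

Which molecule has given electrons at that point? Partner A has given up 0.17 e of charge at the transition state, and partner B has taken up 0.17 e of charge at the transition state. On the sulfur atom, compare S7 with a charge of -0.02 e at the reactant end of the path and S7 with a charge of 0.29 e at the transition state.

How high is the climb, then? Energies are given in electronic energy at ωB97X-D/def2-TZVP//B3LYP-D3(BJ)/def2-SVP in the gas phase, unless something else is named, and a barrier is counted from the separated molecules. The calculation arrives at a barrier of 21.5 kcal/mol in electronic energy above the separated molecules at ωB97X-D/def2-TZVP//B3LYP-D3(BJ)/def2-SVP in the gas phase.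

And where does the step end? Past the saddle point comes a reaction energy in electronic energy between the separate, relaxed molecules of the two sides at ωB97X-D/def2-TZVP//B3LYP-D3(BJ)/def2-SVP in the gas phase that comes to -25.3 kcal/mol.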